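What has to happen to the bonds in this step, and how high is its barrier?

The bonds to be made and broken can be read from the labelled atoms of `C/[N:5]=[C:3](\C)[CH-:8][N+:4]#[C:7]c1ccccc1>>C[n:5]1[c:3](C)[cH:8][n:4][c:7]1-c1ccccc1`. The step drawn here, read from left to right, is a ring closure of a C-imidoyl nitrile ylide to an imidazole. One bond forms, C7-N5, and no bond breaks. Around that new bond the drawn orders change: C3-N5 drops to a single bond, C8-C3 rises to a double bond, and C7-N4, a triple bond in the reactant, becomes a double bond. Now look at what sits on each of these atoms in the reactant. They make up an open chain, and N5 and C7 are its two ends. N5 bears a methyl group and carries no formal charge. C3 bears a second methyl group, and the two methyl groups are drawn on the same side of the double bond between C3 and N5. C8 bears one hydrogen and the formal negative charge. N4 has no substituent beyond its two chain neighbours, C8 and C7, and it bears the formal positive charge. C7 bears the phenyl group. What is new in the product is a five-membered ring of N5, C3, C8, N4 and C7, with both formal charges gone. N5 now has three bonded neighbours: its methyl group, C3 and C7. C7 now stands between N4 and N5 and bears the phenyl group outside the ring.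

Counted from the reactant at its lowest located minimum: electronic energies, gas phase, geometries from B3LYP-D3(BJ)/def2-SVP throughout. The barrier of this step: 1.9 kcal/mol at B3LYP/def2-SVP; 1.2 kcal/mol at B3LYP-D3(BJ)/def2-SVP; the move, -0.7 kcal/mol. Its class, 40 steps computed alike, has a median of -0.9 kcal/mol for that change, with eight of ten from -1.3 kcal/mol to 0.0 kcal/mol: this step lies inside that span. For a next step of this class computed alike: add the class's median to the barrier at B3LYP/def2-SVP and allow for 0.9 kcal/mol: in eight of ten or more of these steps the sum lay that near the barrier at B3LYP-D3(BJ)/def2-SVP. This step's own sum, 1.0 kcal/mol, misses its barrier at B3LYP-D3(BJ)/def2-SVP by 0.2 kcal/mol: within the allowance; with nothing added the two barriers lie 0.7 kcal/mol apart; this step is one of the 40 steps counted.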